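Student: Which bonds change in this reaction, and where should I start reading it?

Tutor: Start with the reaction as drawn: `c1ccc([N+:1](=[CH2:6])[O-:7])cc1.C[C:2](C=O)=[CH2:5]>>C[C@:2]1(C=O)[CH2:6][N:1](c2ccccc2)[O:7][CH2:5]1`.

As drawn, from left to right, this step is a 1,3-dipolar cycloaddition of a nitrone to an alkene.

Now read each side in turn, beginning with the groups on the reacting atoms. On the left stands the nitrone. Its nitrogen, N1, carries a phenyl ring and the oxygen O7, and a double bond joins it to the methylene carbon C6. N1 bears the formal positive charge and O7 the formal negative one.

On the right stands the alkene. Its carbon C2 carries a methyl group and a formyl group, and its double bond runs to the methylene end, C5.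

Now compare the two sides of the arrow. The new bonds are C6-C2 and O7-C5, so two bonds form. C6-N1 drops to a single bond, and C2-C5 drops to a single bond. N1-O7 is drawn as a single bond on both sides. The product is a ring of five atoms. Going round it, you meet C2, C6, N1, O7 and C5. The phenyl ring stays on N1, and the methyl and formyl groups both stay on C2, which now has four carbon neighbours. The formal charges of the left-hand partner are gone from the drawing. That is all the drawing can tell you.

The transition state in the calculation is exo, and its formyl group is turned s-trans to the reacting C2-C5 double bond.

Two conventions are needed for the path itself. To begin with, what follows is electronic energy at B3LYP-D3(BJ)/def2-SVP in the gas phase, with each barrier counted from the complex of the two partners, wherever nothing else is named. Likewise, by bond order is meant the Wiberg bond order in the IAO basis.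

Now keep your eye on the atoms C6, C2, O7 and C5. Look at C6-C2 and O7-C5: at 27% of the stretch of the path in which the bonds change, the electronic energy at B3LYP-D3(BJ)/def2-SVP in the gas phase is 7.6 kcal/mol above the complex of the two partners, with C6-C2 at 2.57 Å (bond order 0.11), O7-C5 at 2.28 Å (0.17).

Where does the transition state lie? 52% of the stretch of the path in which the bonds change lies before the transition state.

How high does it stand? The transition state carries an 11.6 kcal/mol barrier above the complex of the two partners, in electronic energy at B3LYP-D3(BJ)/def2-SVP in the gas phase. Beside it stands a 14.6 kcal/mol barrier above the complex of the two partners, in electronic energy at ωB97M-V/def2-TZVP//B3LYP-D3(BJ)/def2-SVP in the gas phase.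

How far have the bond changes come at that saddle point? Judged by how far the bond changes have come at the transition state, 38% on average (under 40% early, over 60% late), the transition state is early; the per cent of the stretch says where it lies on the way, which is another measure.

The path has a single stage.

Turn to C6-C2 and O7-C5 once again: at 99% of the stretch of the path in which the bonds change, the electronic energy at B3LYP-D3(BJ)/def2-SVP in the gas phase is 16.1 kcal/mol below the complex of the two partners, with C6-C2 at 1.66 Å (bond order 0.88), O7-C5 at 1.50 Å (0.91).

At 99% of that stretch the path is not yet at its end: the energy there lies 4.8 kcal/mol above the minimum at the product end of the path.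

The step has a -20.9 kcal/mol reaction energy between the minima at the two ends of the path, in electronic energy at B3LYP-D3(BJ)/def2-SVP in the gas phase.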